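The question is which bonds change, and between which atoms, in the step `CCC[C:7](CCC)=[C:5]=O.C[C:2]#[CH:3]>>CCC[C:7]1(CCC)[C:5](=O)[C:2](C)=[CH:3]1`, and what barrier that step carries.

In the ketene `CCC[C:7](=[C:5]=O)CCC`, C7 bears two straight propyl groups and no hydrogen, and a double bond joins it to C5. C5 has no substituent beyond C7 and its oxygen, to which a second double bond joins it, so C5 stands in the middle of two double bonds that share it. In the alkyne `[CH:3]#[C:2]C`, C2 bears a methyl group, C3 bears one hydrogen, and a triple bond joins C2 to C3. The two ends of that triple bond differ as drawn: one carries a carbon substituent, the other a hydrogen. The two ends of the ketene's carbon-carbon double bond differ as well: C7 carries two alkyl chains, C5 the oxygen. As drawn, from left to right, this step is a [2+2] cycloaddition of a ketene with an alkyne to a cyclobutenone.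

Two bonds form in this step, and they pair the atoms in one particular way: C7 with C3 in the new bond C7-C3, and C5 with C2 in the new bond C5-C2. C7-C5 drops to a single bond, and C2-C3 drops to a double bond. No bond breaks outright, and the carbon-oxygen double bond at C5 stands in the product as it stands in the ketene. The product `CCC[C:7]1(CCC)[CH:3]=[C:2](C)[C:5]1=O` has a new ring of four carbon atoms, in which C7 bears both propyl groups, C5 the carbonyl oxygen, C2 the methyl group and C3 its hydrogen.

Barriers from the separated molecules, in electronic energy, in the gas phase, on geometries optimised at B3LYP-D3(BJ)/def2-SVP. This step's barrier reads 32.8 kcal/mol at M06-2X/def2-TZVP and 31.3 kcal/mol at ωB97M-V/def2-TZVP, a move by -1.5 kcal/mol. In its class, 65 steps computed alike, the same change comes to -0.9 kcal/mol in the median and to between -1.5 kcal/mol and 0.0 kcal/mol in eight of ten: this step lies at the lower edge of that span. What to allow for on a next step of this class computed alike: 0.9 kcal/mol around the barrier at M06-2X/def2-TZVP with the class's median added, as in eight of ten or more of these steps. For this step too the sum came within the allowance: 31.9 kcal/mol, 0.6 kcal/mol from its barrier at ωB97M-V/def2-TZVP; without the median added the miss is 1.5 kcal/mol; this step is itself among the 65 steps counted.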